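We begin with what the forecaster had on the board: the two structures, the bonds that change, the level, the medium and the question. It had no number from the calculation, so no energy, no distance and no charge. The step on the board is `COC(=O)[C:6]#[N+:7][N-:4]C.C[C:5](C1CC1)=[CH2:8]>>COC(=O)[C:6]1=[N:7][N:4](C)[C@:5](C)(C2CC2)[CH2:8]1`. The step drawn here, read from left to right, is a 1,3-dipolar cycloaddition of a nitrile imine to an alkene. Partner A is `C[N-:4][N+:7]#[C:6]C(=O)OC`, which bears N4, C6 and N7, and partner B is `[CH2:8]=[C:5](C)C1CC1`, which bears C5 and C8.

Let us read the drawing slowly. In partner A, C6 carries the ester group and is joined to N7, N7 is joined to N4, and N4 carries a methyl group. In partner B, C8 is the methylene end of the double bond, and C5 bears a methyl group and a cyclopropyl group. The bonds C6-C8 and N4-C5 form, and the product has a ring of five atoms: C6, N7, N4, C5 and C8.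

Now we follow the forecaster's reasoning. The forecaster reasoned that the ester group would make C6 the more electrophilic end of partner A. It expected the exposed, unsubstituted C8 to be the natural partner for C6. The forecaster reasoned that the cyclopropyl group would feed electron density into the double bond and raise the nucleophilicity at C8. The two substituents on C5 should also stand in the way of bonding there. The forecaster therefore expected C6-C8 to be the shorter of the two forming contacts at the transition state, with N4-C5 the longer. The forecaster reasoned that closing the ring would release a great deal of heat. It expected an early transition state for that reason. It reasoned that a reactive dipole and a well-matched alkene would keep the barrier down, and that bending the linear dipole and the substituents on C5 would add to it.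

So how far apart are the reacting atoms at the saddle point? The path has a single stage. The optimised structure has a C6-C8 distance of 2.31 Å at the transition state. The forecast of 2.20 Å for C6-C8 was 0.11 Å too short, which counts as a hit. Across the forming ring, the same structure has an N4-C5 distance of 2.62 Å. The forecast of 2.50 Å for N4-C5 was 0.12 Å too short, which counts as a hit. For scale, the path ends with a C6-C8 distance of 1.51 Å at the product end of the path and an N4-C5 distance of 1.50 Å.

Distances alone leave us short of a measure of bonding, so we write down what we will use: bond orders are Wiberg bond orders in the IAO basis and charges are IAO charges, at B3LYP-D3(BJ)/def2-SVP. At the saddle point we read a bond order of 0.23 for C6-C8 at the transition state and a bond order of 0.12 for N4-C5. Among the other bonds of the reacting atoms we find a bond order of 1.67 for C8-C5, a bond order of 1.97 for C6-N7 and a bond order of 1.53 for N4-N7. How far have the forming bonds come? C6-C8 stands at 23% of its change in bond order, and N4-C5 stands at 13% of its change in bond order. Averaging the pair, the two forming bonds have made 18% of their change in bond order on average. The blind forecast that the transition state would be early holds: this is an early transition state. On the sequence along the path, along the path C6-C8 changes before N4-C5.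

What about charge moving between the partners? Partner A has taken up 0.06 e of charge at the transition state, and partner B has given up 0.06 e of charge at the transition state. Atom by atom, the path has a charge of -0.08 e on C6 at the reactant end of the path and a charge of -0.03 e on C6 at the transition state. At the other terminus of partner A we find a charge of -0.23 e on N4 at the reactant end of the path and a charge of -0.21 e on N4 at the transition state.

How do the frontier orbitals of the two partners line up? Partner A has the HOMO of partner A at -6.5 eV at B3LYP-D3(BJ)/def2-SVP and the LUMO of partner A at -1.2 eV at B3LYP-D3(BJ)/def2-SVP. Partner B has the HOMO of partner B at -6.6 eV at B3LYP-D3(BJ)/def2-SVP and the LUMO of partner B at 0.4 eV at B3LYP-D3(BJ)/def2-SVP. Across the pair, the gap from the HOMO of partner A to the LUMO of partner B at B3LYP-D3(BJ)/def2-SVP, 7.0 eV, is larger than the gap from the HOMO of partner B to the LUMO of partner A at B3LYP-D3(BJ)/def2-SVP, 5.4 eV.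

Now we turn to energies, and we fix our terms on the board: the setting, unless another is named: enthalpy, ωB97M-V/def2-TZVP//B3LYP-D3(BJ)/def2-SVP, the gas phase, with a barrier measured from the separated molecules. Each partner pays to reach its shape at the saddle point, and the electronic distortion energy of partner A at B3LYP-D3(BJ)/def2-SVP in the gas phase, 10.4 kcal/mol, is larger than that of partner B, 3.1 kcal/mol. Against that payment stands an electronic interaction energy of -12.2 kcal/mol between the two distorted partners at the transition state at B3LYP-D3(BJ)/def2-SVP in the gas phase. For the step as a whole, the calculation has a -68.7 kcal/mol reaction energy between the separate, relaxed molecules of the two sides, in enthalpy at ωB97M-V/def2-TZVP//B3LYP-D3(BJ)/def2-SVP in the gas phase.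

And how high is the climb to the saddle point? The barrier in enthalpy above the separated molecules in the gas phase, always with the saddle point and the minima on both sides as optimised at B3LYP-D3(BJ)/def2-SVP, comes to 5.1 kcal/mol at B3LYP-D3(BJ)/def2-TZVP, 6.5 kcal/mol at M06-2X/6-311+G(d,p), 4.9 kcal/mol at PBE0-D3(BJ)/def2-TZVP and 7.0 kcal/mol at ωB97M-V/def2-TZVP. The blind forecast of 9.0 kcal/mol for the barrier in enthalpy above the separated molecules at ωB97M-V/def2-TZVP//B3LYP-D3(BJ)/def2-SVP in the gas phase was 2.0 kcal/mol too high, which counts as a hit.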